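The 3,5-difluorophenyl member: `C[N+:2]([B-:7](F)(F)[CH2:6][C:5](c1cc(F)cc(F)c1)=[CH2:8])=[CH2:9]>>C[N:2]([B:7](F)F)[CH2:9][CH2:8][C:5](c1cc(F)cc(F)c1)=[CH2:6]`. The pentafluorophenyl member: `C[N+:2]([B-:7](F)(F)[CH2:6][C:5](c1c(F)c(F)c(F)c(F)c1F)=[CH2:8])=[CH2:9]>>C[N:2]([B:7](F)F)[CH2:9][CH2:8][C:5](c1c(F)c(F)c(F)c(F)c1F)=[CH2:6]`.

The two reactions shown share their class: either one, taken from left to right as drawn, is a transfer of the allyl group from boron to the imine carbon within the adduct of an allylborane with an imine, over a ring of six, giving an aminoborane.

Between the two structures one group changes: the ring on C5 is a 3,5-difluorophenyl ring in the 3,5-difluorophenyl member and a pentafluorophenyl ring in the pentafluorophenyl member, and three ring positions that hold hydrogen in the one hold fluorine in the other. On the left-hand side of each reaction stands one molecule, the adduct. N2 carries a methyl group, a double bond to the methylene carbon C9 and a single bond to B7, with a formal positive charge on N2 and a formal negative charge on B7. B7 holds two fluorines and the methylene carbon C6, and C6 is joined to C5, which has a double bond to the terminal methylene carbon C8. On the right-hand side stands one molecule with no formal charges: an open chain running N2, C9, C8, C5, with C6 now a terminal methylene on C5, and with B7 holding two fluorines and N2. The right-hand side has a new bond, C8-C9, and C6-B7 is lost. In the same change N2-C9 drops to a single bond, C8-C5 drops to a single bond, and C5-C6 rises to a double bond. The changed ring sits on C5 on both sides. C5 is on neither the new bond nor the lost one; its neighbours C8 and C6 each carry one of those two. The fluorines stand on the ring carbons, away from C5.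

Two reaction energies within 1.0 kcal/mol of each other are too close to call; otherwise the more negative one is named as the lower; the structures of reactants and products were optimised once, at B3LYP-D3(BJ)/def2-SVP, and both levels use them; only the level changes; the reaction energies stay electronic and in the gas phase; both reaction energies are defined alike: the difference between the reactant and the product, each at its lowest located minimum, with the left-hand side subtracted.

The 3,5-difluorophenyl member has a reaction energy of -24.6 kcal/mol at M06-2X/def2-TZVP, the pentafluorophenyl member one of -23.4 kcal/mol; the 3,5-difluorophenyl member's reaction energy is the lower of the two, by 1.2 kcal/mol.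

The 3,5-difluorophenyl member's reaction energy at ωB97M-V/def2-TZVP amounts to -24.2 kcal/mol, the pentafluorophenyl member's to -23.2 kcal/mol; the two differ by 1.0 kcal/mol: too close to call.

On paper, the pentafluorophenyl member's reaction forwards and the 3,5-difluorophenyl member's backwards add up to an exchange, whose energy is the pentafluorophenyl member's reaction energy less the 3,5-difluorophenyl member's.

Putting ωB97M-V/def2-TZVP in place of M06-2X/def2-TZVP shifts the 3,5-difluorophenyl member's reaction energy by +0.4 kcal/mol and the pentafluorophenyl member's by +0.2 kcal/mol; the difference was +1.2 kcal/mol and becomes +1.0 kcal/mol: a change of 0.2 kcal/mol.

For 182 counted pairs from 134 reactions of the class, this change of level shifts a reaction energy by 0.3 kcal/mol and the difference within a pair by 0.2 kcal/mol, median sizes; in eight pairs out of ten the difference changes by at most 0.3 kcal/mol; 128 pairs can be ranked at M06-2X/def2-TZVP, and at ωB97M-V/def2-TZVP the ranking is unchanged in 113, reversed in none and lost, as too close, in 15; this pair was itself counted for the class.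

Looking ahead to the next pair of this class, carry the difference at M06-2X/def2-TZVP over unchanged; eight times out of ten the difference at ωB97M-V/def2-TZVP lies within 0.3 kcal/mol of that; in 113 of the 128 ranked pairs the lower member stays the same; a difference changes by 0.2 kcal/mol in the median, a reaction energy on its own shifts by 0.3 kcal/mol: more, though not twice as much; agreement between the two settings is counted; the accuracy of either level is a separate matter.

In this pair the difference changes by 0.2 kcal/mol, within the rule's 0.3 kcal/mol; the 3,5-difluorophenyl member lies lower at M06-2X/def2-TZVP, while at ωB97M-V/def2-TZVP no lower member can be named.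

How often such an estimate holds was counted on some computed cases of the class; for further cases it may hold less often.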